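The 3,5-difluorophenyl member is drawn as `C[C:2](=[S:3])[O:6][c:5]1ccc(-c2cc(F)cc(F)c2)cc1>>C[C:2]([S:3][c:5]1ccc(-c2cc(F)cc(F)c2)cc1)=[O:6]`, and the cyclopropyl member as `C[C:2](=[S:3])[O:6][c:5]1ccc(C2CC2)cc1>>C[C:2]([S:3][c:5]1ccc(C2CC2)cc1)=[O:6]`.

The two reactions drawn here belong to one class: read from left to right, each is a 1,3 shift of an aryl group from oxygen to sulfur in O-aryl thiono compounds.

The single change between the two structures is the group on the aryl ring: the 3,5-difluorophenyl member carries a 3,5-difluorophenyl group there, a benzene ring with fluorine on both positions meta to its link to the aryl ring, and the cyclopropyl member carries a cyclopropyl group, a three-membered carbon ring joined through one of its carbons. Apart from that group, each reactant has a methyl group on the thiocarbonyl carbon C2, which is doubly bonded to S3 and singly bonded to O6, and O6 is bonded to C5, a carbon of a benzene ring. The changed group sits on the ring carbon para to C5, three ring bonds away. It stands further off from the reacting atoms: neither on an atom whose bonds change nor next to one. In both reactions C5-S3 forms and C5-O6 breaks. C2-S3 drops to a single bond, and O6-C2 rises to a double bond. Each product is a thioester, with the methyl group and O6 on C2, and the benzene ring, its para group in place, bonded through C5 to S3.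

Every barrier below is an electronic energy at B3LYP-D3(BJ)/def2-SVP; both media use one set of geometries, optimised in the gas phase; two barriers that lie 1.0 kcal/mol or less apart count as too close to call; either member's barrier starts from the reactant at its lowest located minimum.

For the 3,5-difluorophenyl member the barrier in the gas phase is 41.2 kcal/mol, for the cyclopropyl member it is 42.7 kcal/mol, a gap of 1.5 kcal/mol with the 3,5-difluorophenyl member as the lower.

The 3,5-difluorophenyl member comes to a barrier of 41.3 kcal/mol in a conductor-like polarizable continuum model of acetonitrile, the cyclopropyl member to one of 42.9 kcal/mol: the 3,5-difluorophenyl member has the lower barrier, by 1.6 kcal/mol.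

With the change of medium the 3,5-difluorophenyl member's barrier moves by +0.1 kcal/mol and the cyclopropyl member's by +0.2 kcal/mol; the cyclopropyl member's barrier less the 3,5-difluorophenyl member's makes a gap of +1.5 kcal/mol before the change and of +1.6 kcal/mol after, a move of 0.1 kcal/mol.

For the 43 pairs counted in this class, which 48 reactions make up, a single barrier moves by a median of 0.3 kcal/mol, the gap of a pair by a median of 0.1 kcal/mol, signs left aside; eight of ten gaps stay within 0.4 kcal/mol; the order that is called in the gas phase, in 13 pairs, stands in the conductor-like model of acetonitrile in 13, is turned round in none and is too close to call in none; this pair is among those counted.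

For a further pair of this class, the gap in the gas phase carries over to the conductor-like model of acetonitrile as it is, within 0.4 kcal/mol in eight cases of ten; a barrier by itself moves by 0.3 kcal/mol in the median, at least twice as far as a gap (0.1 kcal/mol); the 0.4 kcal/mol comes from the spread of the gaps' moves and says nothing of the error of the continuum model.

Here the gap moves by 0.1 kcal/mol, which is within the allowance of 0.4 kcal/mol; and the order stands: the lower barrier is the 3,5-difluorophenyl member's in the gas phase and in the conductor-like model of acetonitrile.

How often such an estimate holds was counted on some computed cases of the class; for further cases it may hold less often.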